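`C[C@@:8]1(c2cccc([N+](=O)[O-])c2)[CH:7]=[CH:2][CH2:3]1>>C/[C:8](c1cccc([N+](=O)[O-])c1)=[CH:7]/[CH:2]=[CH2:3]`

`COc1ccc([C@@:8]2(C)[CH:7]=[CH:2][CH2:3]2)cc1>>COc1ccc(/[C:8](C)=[CH:7]\[CH:2]=[CH2:3])cc1`

One class holds both reactions shown: taken from left to right as drawn, either one is an electrocyclic ring opening of a cyclobutene.

Common to the 3-nitrophenyl member and the 4-methoxyphenyl member is the left-hand side: a four-membered ring of the carbon atoms C8, C7, C2 and C3, with a double bond between C7 and C2, a methylene carbon at C3, and at C8 a quaternary carbon that carries a methyl group and an aryl group. The right-hand side of each reaction is an open-chain diene, with the four atoms in the order C8, C7, C2, C3 and with C3 as its methylene end. The changes are the same in both reactions. C8-C3 breaks. C8-C7 rises to a double bond, C2-C3 rises to a double bond, and C7-C2 drops to a single bond. The one group that is changed is the aryl group: a 3-nitrophenyl group in the 3-nitrophenyl member, a 4-methoxyphenyl group in the 4-methoxyphenyl member. On each side of both reactions this group is bonded directly to C8, an atom whose bonds change. Within the aryl ring, the nitro group stands meta to the carbon bonded to C8, and the methoxy group stands para to it.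

A reaction energy is, for both members, the difference between the reactant and the product, each at its lowest located minimum, left-hand side subtracted from right-hand side; lower means more negative or less positive, and a lower member is named only where the two differ by more than 1.0 kcal/mol; what is compared throughout is the reaction energy at B3LYP-D3(BJ)/def2-SVP in the gas phase; reactants and products keep the structures optimised at B3LYP-D3(BJ)/def2-SVP, where their harmonic frequencies are computed as well; the zero-point-corrected energy of a molecule is its electronic energy together with what its harmonic vibrations hold at absolute zero.

Taken in electronic energy, the reaction energy is -15.0 kcal/mol in the 3-nitrophenyl member's case and -16.1 kcal/mol in the 4-methoxyphenyl member's; the two differ by 1.1 kcal/mol, with the 4-methoxyphenyl member the lower.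

The 3-nitrophenyl member's reaction energy in the zero-point-corrected energy amounts to -15.8 kcal/mol, the 4-methoxyphenyl member's to -16.5 kcal/mol: too close to call, the difference being 0.7 kcal/mol.

The difference, the 4-methoxyphenyl member's reaction energy less the 3-nitrophenyl member's, is what a formal exchange would cost or give: the 4-methoxyphenyl member's reaction forwards together with the 3-nitrophenyl member's backwards.

Between electronic energy and the zero-point-corrected energy the shifts in reaction energy are -0.8 kcal/mol for the 3-nitrophenyl member, -0.4 kcal/mol for the 4-methoxyphenyl member; the difference reads -1.1 kcal/mol in electronic energy and -0.7 kcal/mol in the zero-point-corrected energy and so changes by 0.4 kcal/mol.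

In this class, where 177 pairs of 120 reactions are counted, the median shift of a reaction energy is 0.8 kcal/mol in size, the median change of a difference 0.2 kcal/mol; eight in ten differences change by 0.3 kcal/mol or less; 114 pairs can be ranked in electronic energy, and in the zero-point-corrected energy the ranking is unchanged in 111, reversed in none and lost, as too close, in 3; this pair is part of that count.

If a further pair from the class is to be judged, the difference in electronic energy serves as the estimate in the zero-point-corrected energy, to within 0.3 kcal/mol eight times out of ten; the ranking is kept in 111 of 114 ranked pairs; one reaction energy alone shifts by 0.8 kcal/mol in the median, at least double the 0.2 kcal/mol of a difference; the 0.3 kcal/mol reflects how the differences scatter, not how accurate the harmonic treatment is.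

The rule, applied to this pair, misses by 0.4 kcal/mol, outside the 0.3 kcal/mol allowed; the 4-methoxyphenyl member lies lower in electronic energy, while in the zero-point-corrected energy no lower member can be named.

How often such an estimate holds was counted on some computed cases of the class; for further cases it may hold less often.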